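`C[C:4]([CH3:3])=[CH:10][C-:5](C)[N+:8]#[C:9]c1ccc(F)cc1`

The bonds to be made and broken here are H3-C9 and H3-C3, and you can read them off the reaction as drawn: `C[C:4]([CH3:3])=[CH:10][C-:5](C)[N+:8]#[C:9]c1ccc(F)cc1>>C[C:4](=[CH2:3])/[CH:10]=[C:5](C)\[N:8]=[CH:9]\c1ccc(F)cc1`. The step drawn here, read from left to right, is a [1,6] shift of hydrogen from a methyl group, cis to the dipole on the far carbon of the vinyl group, to the nitrile carbon of a C-vinyl nitrile ylide, giving a 2-azatriene.

Take the molecule on the left: what do you see? You have a chain of atoms running C3, C4, C10, C5, N8, C9. C5 carries the formal minus charge and N8 the formal plus charge, and N8 is drawn with a triple bond to C9. C9 bears a phenyl ring with fluorine para to it, and it has no hydrogen. C5 bears a methyl group and is joined to C10, a carbon with one hydrogen. C10 is drawn with a double bond to C4, and C4 carries two methyl groups, one of which is C3, the carbon that holds H3.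

And the molecule on the right? It has no formal charges. H3 passes from one end of that chain to the other. H3-C3 breaks, which leaves C3 as a methylene end. H3-C9 forms, so C9 bears the former H3 beside its ring and is drawn with a double bond to N8. What happens to the bonds in between? C3-C4 rises to a double bond, C4-C10 drops to a single bond, and C10-C5 rises to a double bond.

The structures are the gas-phase ones throughout, and a solvent model is laid on them in single-point calculations; all barriers rest on electronic energies from B3LYP-D3(BJ)/def2-SVP; barriers are heights above the reactant at its lowest located minimum. For this step a barrier of 10.5 kcal/mol in the gas phase stands beside one of 11.8 kcal/mol in a conductor-like polarizable continuum model of acetonitrile, and the shift is +1.3 kcal/mol. Across the 166 steps counted in this class, this change of medium moves the barrier by +1.2 kcal/mol in the median; +0.8 kcal/mol to +1.5 kcal/mol covers eight of ten steps; this step is one of the counted; it lies within that span. Should a further step of the class come up, to get the barrier in the conductor-like model of acetonitrile, add 1.2 kcal/mol to the one in the gas phase, the margin being 0.4 kcal/mol (so far does the span reach from its median); what the margin covers is the shift's spread among the counted steps, not a model's error. Worked through for this step, 10.5 kcal/mol plus 1.2 kcal/mol equals 11.7 kcal/mol, while the conductor-like model of acetonitrile gives 11.8 kcal/mol; the two lie 0.1 kcal/mol apart, inside the margin; had nothing been added, 1.3 kcal/mol would lie between the two.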